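`O=[N+]([O-])[C:10]1=[C:5](C(F)(F)F)[O:7][C:8](=[O:3])[C:9]1=[O:2]>>[O+:3]#[C-:8].O=[N+]([O-])[C:10]([C:5](C(F)(F)F)=[O:7])=[C:9]=[O:2]`

`CC[C:10]1=[C:5](C(F)(F)F)[O:7][C:8](=[O:3])[C:9]1=[O:2]>>CC[C:10]([C:5](C(F)(F)F)=[O:7])=[C:9]=[O:2].[C-:8]#[O+:3]`

Each of the two reactions drawn here, read from left to right, is a loss of carbon monoxide from a furan-2,3-dione to an alpha-oxoketene.

Same in both: a five-membered ring of four carbons and one oxygen, with a trifluoromethyl group on one ring carbon. Now the labels. O7 is the ring oxygen, bonded to C5 and C8. C8 carries the carbonyl oxygen O3, and C9, bonded to C8 and C10, carries the carbonyl oxygen O2. C5 holds the trifluoromethyl group and is double-bonded to C10. Two bonds break in each reaction, O7-C8 and C8-C9, and the drawing has no new bond between separate atoms. C8 departs with O3 as carbon monoxide, and C8-O3 rises to a triple bond. The rest of the ring opens into a chain: O7-C5 rises to a double bond, C9-C10 rises to a double bond, and C10-C5 drops to a single bond.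

The one change is the group on C10. The nitro member has a nitro group there, attached through nitrogen; the ethyl member has an ethyl group, attached through its methylene carbon. C10 is an end of neither broken bond, but both its ring bonds change order as drawn, and it is directly bonded to C9, an end of C8-C9. Each member gives carbon monoxide plus an open-chain ketene in which C10 bears the varied group, the C5 carbonyl with its trifluoromethyl group, and C9 with O2.

The zero of both barriers is the reactant at its lowest located minimum; each structure is the one optimised in the gas phase, and the solvent model is laid on it by a single point; every barrier below is an electronic energy at B3LYP-D3(BJ)/def2-SVP; two barriers that lie 1.0 kcal/mol or less apart count as too close to call.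

The nitro member's barrier stands at 22.5 kcal/mol and the ethyl member's at 28.4 kcal/mol in the gas phase: the two lie 5.9 kcal/mol apart, and the nitro member has the lower barrier.

In a conductor-like polarizable continuum model of toluene the barrier is 23.4 kcal/mol for the nitro member and 29.7 kcal/mol for the ethyl member, a gap of 6.3 kcal/mol with the nitro member as the lower.

The change from the gas phase to the conductor-like model of toluene moves the nitro member's barrier by +0.9 kcal/mol and the ethyl member's by +1.3 kcal/mol; with its sign, as the ethyl member's barrier less the nitro member's, the gap reads +5.9 kcal/mol and then +6.3 kcal/mol: a move of 0.4 kcal/mol.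

Among 345 counted pairs that 238 reactions of the class form, 1.6 kcal/mol is the median size of a barrier's move and 0.2 kcal/mol that of a gap's; eight of ten gaps move by 0.5 kcal/mol or less; where the gap is called in the gas phase, in 196 pairs, the order holds in the conductor-like model of toluene in 185, turns in none and is too close to call in 11; the count holds this pair too.

Should a further pair of this class come up, the gap in the conductor-like model of toluene is estimated as the gap in the gas phase, plus or minus 0.5 kcal/mol in eight cases of ten; a single barrier is another matter: its median move, 1.6 kcal/mol, is at least twice the gap's, 0.2 kcal/mol; these numbers leave aside how near the continuum model comes to the truth.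

This pair's gap moves by 0.4 kcal/mol, within the 0.5 kcal/mol that eight of ten keep; the nitro member has the lower barrier in the gas phase and in the conductor-like model of toluene alike: the order holds.

How often such an estimate holds was counted on some computed cases of the class; for further cases it may hold less often.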